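Which bonds change in the step `CO[C:7]1=[C:6](C)[CH2:3][CH:2]=[CH:11][CH2:4]1>>CO[c:7]1[c:6](C)[cH:3][cH:2][cH:11][cH:4]1.[H][H]`, and how high is its barrier? A methoxy group sits on C7 and a methyl group on C6, and these two carbons share a ring double bond; the methylene carbon C3 stands next to C6, and the methylene carbon C4 stands next to C7. The step drawn here, read from left to right, is a loss of dihydrogen from a cyclohexa-1,4-diene to an arene. The six-membered ring of the reactant holds a second double bond, C2-C11, which is linked to C3 through C2 and to C4 through C11. Each methylene carbon bears two hydrogens. The C3-H3 bond breaks, the C4-H4 bond breaks, and the new bond H3-H4 forms in dihydrogen. In the ring, C3-C6, C3-C2, C7-C4 and C4-C11 gain double-bond character, while C6-C7 and C2-C11 lose double-bond character. The organic product has a new benzene ring, in which C3 and C4 each bear one hydrogen.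

Measured from the reactant at its lowest located minimum, the two barriers share one level, B3LYP-D3(BJ)/def2-SVP, which also gave geometries and harmonic frequencies; the gas counts as ideal, 1 atm, 298.15 K; in this class one molecule passes through the saddle point. Zero-point energy, thermal enthalpy and entropy all change on the way up; the first two changes, and minus the temperature times the third, make the electronic barrier a free energy of activation. The electronic barrier of this step, 47.6 kcal/mol, becomes 43.1 kcal/mol in free energy: the correction amounts to -4.5 kcal/mol. -4.0 kcal/mol is the median correction over 107 of the class's steps, and -4.4 kcal/mol to -3.6 kcal/mol holds four in five of them; the step told here lies under that range. On a further step of the class take 4.0 kcal/mol off the electronic barrier and keep a margin of 0.4 kcal/mol: that held in at least four of five counted steps. Checked on this step itself: 43.6 kcal/mol from the rule, 43.1 kcal/mol from the calculation, a distance of 0.5 kcal/mol, outside the margin.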